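The bonds to be made and broken carry their labels in `N#C[C:3]#[N+:6][O-:2].C[C:7](C)=[CH:5]Cl>>C[C:7]1(C)[O:2][N:6]=[C:3](C#N)[C@H:5]1Cl`. The step drawn here, read from left to right, is a 1,3-dipolar cycloaddition of a nitrile oxide to an alkene.

The two molecules on the left are the nitrile oxide `N#C[C:3]#[N+:6][O-:2]` and the alkene `C[C:7](C)=[CH:5]Cl`. In the nitrile oxide, C3 is joined to N6 by a triple bond, N6 carries the formal positive charge, and O2, bonded to N6, carries the formal negative charge. The remaining bond at C3 goes to a cyano group, which stands outside the reacting atoms and keeps its own triple bond. In the alkene, C5 and C7 share the double bond. C7 bears two methyl groups, and C5 bears a chlorine atom and one hydrogen.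

Two bonds have to be made. C3-C5 forms, joining the carbon of the nitrile oxide to the alkene carbon that bears chlorine. O2-C7 forms, joining the oxygen to the alkene carbon that bears the two methyl groups. Nothing is broken outright as drawn. The C3-N6 bond drops to a double bond, and C5-C7 drops to a single bond. O2 and N6 stay joined by a bond drawn single on both sides, and the drawn product carries neither formal charge. At the saddle point the reacting atoms C3, N6, O2, C7 and C5 form a ring of five atoms.

The product `C[C:7]1(C)[O:2][N:6]=[C:3](C#N)[C@H:5]1Cl` holds a new five-membered ring, closed through C3-C5 and O2-C7. In it C3 bears the cyano group, C7 bears O2 and the two methyl groups, and C5 bears the chlorine atom and the hydrogen, with its configuration specified in the drawing.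

Electronic energies in the gas phase, barriers from the separated molecules; both levels on geometries from B3LYP-D3(BJ)/def2-SVP. +2.1 kcal/mol: by so much this step's barrier moves from B3LYP-D3(BJ)/def2-SVP, 10.6 kcal/mol, to B3LYP-D3(BJ)/def2-TZVP, 12.7 kcal/mol. The class's own record, 1,453 steps computed alike: a median move of +2.9 kcal/mol, eight of ten from +2.1 kcal/mol to +4.0 kcal/mol: this step lies at the lower edge of that span. The barrier at B3LYP-D3(BJ)/def2-SVP with the class's median added came within 1.1 kcal/mol of the barrier at B3LYP-D3(BJ)/def2-TZVP in eight of ten or more of these steps: allow for as much on a next step of the class. On this step itself 10.6 kcal/mol with the median added gives 13.5 kcal/mol, 0.8 kcal/mol from the 12.7 kcal/mol at B3LYP-D3(BJ)/def2-TZVP: within that allowance.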